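Notes to self on the step `C=[CH:7]C/[C:1](O)=[C:4](/C)[NH2:5]>>[H]/[N:5]=[C:4](\C)[C:1]1(O)C[C:7]1=C.[H][H]`. Start with what the drawing shows. C1 carries a hydroxyl group and is double-bonded to C4. C4 carries a methyl group and the amino nitrogen N5, and H5 is a hydrogen on N5. One methylene group links C1 to C7. C7 is the inner carbon of a terminal vinyl group and bears H7.

Now the bonds. C1-C7 forms. One methylene carbon lies between these two atoms. The ring drawn in the product `[H]/[N:5]=[C:4](\C)[C:1]1(O)C[C:7]1=C` has three members. C7 keeps its double bond to the terminal methylene carbon, which ends up outside that ring. C7-H7 breaks and N5-H5 breaks. H5-H7 forms and leaves as `[H][H]`. On paper C1-C4 drops to a single bond and C4-N5 rises to a double bond. At the transition state the reacting atoms form a ring of six atoms.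

What would one say from the structures alone? The forecaster reasoned that expelling the hydrogen molecule costs a great deal before any compensating bond is in place. It reasoned that the small ring and the loss of what it mistook for a conjugated pair of double bonds (a saturated methylene carbon in fact separates them) would add to that cost, so it expected a very high barrier. The forecaster thought that the substituents on C1 and C4 would help the ring closure only slightly. The forecaster expected the transition state to be late, since the product side should lie high in energy. On the sequence the forecaster pictured the hydrogens moving ahead of the carbons. N5-H5 should loosen first, with H5 reaching for H7, and C1-C7 should close only afterwards. The path was therefore expected to run in two stages through a single transition state.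

Conventions before any number: energies are given in electronic energy at B3LYP-D3(BJ)/def2-SVP in the gas phase, unless something else is named, and a barrier is counted from the minimum at the reactant end of the path. Also, by bond order is meant the Wiberg bond order in the IAO basis.

Walking along the path from the reactant end, the place to stop is the top, and the thing to look at there is the carbon-carbon contact set against the two bonds to hydrogen. In the calculation, at 66% of the stretch of the path in which the bonds change the electronic energy at B3LYP-D3(BJ)/def2-SVP in the gas phase is 83.0 kcal/mol above the minimum at the reactant end of the path, with H5-H7 at 0.98 Å (bond order 0.43), C1-C7 at 1.58 Å (0.79), C7-H7 at 1.48 Å (0.40), N5-H5 at 1.39 Å (0.39). That is where the saddle point sits, and the blind forecast that the transition state would be late holds: judged by how far the bond changes have come, the transition state is late.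

Which bond moves when? The forecast that N5-H5 would change before C1-C7 along the path does not hold: along the path C1-C7 changes before N5-H5. For the two bonds to hydrogen, along the path C7-H7 and N5-H5 change together. As for the form of the path, the blind forecast that the path would run in two stages does not hold: the path runs in one stage.

How high is the top? The path's own level has a barrier of 83.0 kcal/mol in electronic energy above the minimum at the reactant end of the path at B3LYP-D3(BJ)/def2-SVP in the gas phase. A single point on the same geometry comes out as a barrier of 91.3 kcal/mol in electronic energy above the minimum at the reactant end of the path at ωB97M-V/def2-TZVP//B3LYP-D3(BJ)/def2-SVP in the gas phase. Against the path's own number, the blind forecast of 72.0 kcal/mol for the barrier in electronic energy above the minimum at the reactant end of the path at B3LYP-D3(BJ)/def2-SVP in the gas phase lies 11.0 kcal/mol under the calculated value.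

Last stop is the product end of the stretch. What to check there is the separation of the hydrogen molecule from C7 and N5, and the length of the new ring bond. The computed structure shows that at 99% of the stretch of the path in which the bonds change the electronic energy at B3LYP-D3(BJ)/def2-SVP in the gas phase is 65.1 kcal/mol above the minimum at the reactant end of the path, with H5-H7 at 0.80 Å (bond order 0.88), C1-C7 at 1.50 Å (0.94), C7-H7 at 2.04 Å (0.05), N5-H5 at 1.86 Å (0.07).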